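`CC(=O)N(C)[C:3]1=[C:6](C)[CH2:7]O[CH2:1]1`

Notes to self on this pair. One change only: the group on C3. One molecule carries acetyl(methyl)amino, `CC(=O)N(C)[C:3]1=[C:6](C)[CH2:7]O[CH2:1]1`, and the other carries 4-(methoxycarbonyl)phenyl, `COC(=O)c1ccc([C:3]2=[C:6](C)[CH2:7]O[CH2:1]2)cc1`. Both rings are five-membered, with one oxygen. The rest of the two molecules is identical, the methyl on C6 included.

The step, drawn for the acetyl(methyl)amino member: `CC(=O)N(C)[C:3]1=[C:6](C)[CH2:7]O[CH2:1]1>>CC(=O)N(C)[c:3]1[c:6](C)[cH:7]o[cH:1]1.[H][H]`. Read it off the labels. H7-C7 breaks, C1-H1 breaks, and H7-H1 forms, all in the same step, and one hydrogen molecule leaves. In the ring, C3-C1 rises to a double bond, C7-C6 rises to a double bond, and C6-C3 drops to a single bond.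

Now the position of the group. C3 carries no reacting hydrogen. It is bonded directly to C1, an atom that loses a bond to hydrogen. C7, the other atom that loses one, sits one atom beyond, with C6 in between.

Open questions. How high is the barrier with each group? Does the bond on the neighbouring atom, C1-H1, stretch to a different extent from the bond at the remote end, H7-C7? Where does each reaction end?

Barrier to start with. Unless something else is named, an energy here is an electronic energy at ωB97M-V/def2-TZVP on geometries from B3LYP-D3(BJ)/def2-SVP in the gas phase, and a barrier is counted from the reactant at its lowest located minimum. For this swap of groups, going from the 4-(methoxycarbonyl)phenyl member to the acetyl(methyl)amino member raises the barrier in electronic energy above the reactant at its lowest located minimum at ωB97M-V/def2-TZVP//B3LYP-D3(BJ)/def2-SVP in the gas phase by 1.1 kcal/mol, from 54.0 kcal/mol to 55.1 kcal/mol.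

On to the transition states, one member at a time. The bond orders are of Wiberg's kind, in the IAO basis and the charges are IAO charges, at B3LYP-D3(BJ)/def2-SVP. The neighbouring bond C1-H1 is the one to ask about, and H7-C7 goes beside it as the comparison. Lengths, then progress: H7-C7 at the transition state of the 4-(methoxycarbonyl)phenyl member, 1.52 Å, and C1-H1, 1.50 Å, are about the same, and at the transition state of the 4-(methoxycarbonyl)phenyl member, H7-C7 and C1-H1 are about equally far along. Same questions for the other group: H7-C7 at the transition state of the acetyl(methyl)amino member, 1.51 Å, and C1-H1, 1.51 Å, are about the same, and H7-C7 and C1-H1 are about equally far along at the transition state of the acetyl(methyl)amino member.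

Next, both saddle points side by side, with the forming bond and the charges on the reacting atoms brought in: the two members are about the same in the H7-H1 distance, the H7-C7 distance, the C1-H1 distance, the charge on H7, the charge on C7, the charge on C1 and the charge on H1, all at the transition state. As for the place of the saddle point along the path, the transition state is central in both members.

Then the end of the step, where the ring product and the hydrogen molecule stand apart: the reaction energy in electronic energy between the separate, relaxed molecules of the two sides at ωB97M-V/def2-TZVP//B3LYP-D3(BJ)/def2-SVP in the gas phase for the 4-(methoxycarbonyl)phenyl member, 15.7 kcal/mol, and that for the acetyl(methyl)amino member, 16.7 kcal/mol, are about the same.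

Last look at the barriers, straight from the geometry calculation: the barrier in electronic energy above the reactant at its lowest located minimum at B3LYP-D3(BJ)/def2-SVP in the gas phase for the 4-(methoxycarbonyl)phenyl member, 51.1 kcal/mol, and that for the acetyl(methyl)amino member, 52.0 kcal/mol, are about the same.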